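A trifluoromethyl group, a fluorophenyl group and two methylene groups are what you meet around the reacting atoms here: `Fc1ccccc1[C:6]1=[C:8](C(F)(F)F)[CH2:1][N:3]=[N:4][CH2:7]1>>Fc1ccccc1[C:6]([C:8](C(F)(F)F)=[CH2:1])=[CH2:7].[N:3]#[N:4]`. The step drawn here, read from left to right, is a retro-Diels-Alder loss of dinitrogen from a 3,6-dihydropyridazine to a diene.

What does the reactant contain? It has a ring of six atoms, in the order C6, C8, C1, N3, N4, C7, and back to C6. Two of them are nitrogens, joined by a double bond. N3 is bonded to C1, and N4 is bonded to C7. Both of those carbons are methylene groups, each with two hydrogens. Opposite the nitrogens stands the ring's carbon-carbon double bond, between C6 and C8, and neither of these two carbons holds a hydrogen. What do they hold instead? C6 bears the fluorophenyl group, a phenyl ring with its fluorine on the carbon next to the point of attachment. C8 bears the trifluoromethyl group. The two substituents therefore stand on neighbouring ring atoms, and each of those atoms has one methylene neighbour: C8 has C1, and C6 has C7.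

Which bonds change? Two bonds break, C1-N3 and C7-N4, and that takes both nitrogens out of the ring. N4-N3 rises to a triple bond, which gives dinitrogen. On the carbon side, C1-C8 rises to a double bond, C6-C7 rises to a double bond, and C8-C6 drops to a single bond. What is new in the organic product? The ring is gone, and C1 and C7 are now the terminal methylene ends of an open diene, each bonded to no nitrogen.

Counted from the reactant at its lowest located minimum: electronic energies, gas phase, geometries from B3LYP-D3(BJ)/def2-SVP throughout. At M06-2X/def2-TZVP this step's barrier is 13.2 kcal/mol, at ωB97M-V/def2-TZVP 14.0 kcal/mol: a move by +0.8 kcal/mol. That move has a median of +1.1 kcal/mol in its class (326 steps computed alike) and runs from +0.9 kcal/mol to +1.5 kcal/mol in eight of ten: this step lies under the lower end of that span. In eight of ten or more of these steps the class's median, added to the barrier at M06-2X/def2-TZVP, gave the barrier at ωB97M-V/def2-TZVP to within 0.4 kcal/mol: on a next step of the class computed alike allow for that much. For this step the sum is 14.3 kcal/mol and the barrier at ωB97M-V/def2-TZVP 14.0 kcal/mol: 0.3 kcal/mol apart, within the allowance.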